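`Fc1ccccc1[C:2]#[N+:8][S-:4].CS[C:6]#[CH:7]>>CS[c:6]1[s:4][n:8][c:2](-c2ccccc2F)[cH:7]1`

`Fc1ccccc1[C:2]#[N+:8][S-:4].COC[C:6]#[CH:7]>>COC[c:6]1[s:4][n:8][c:2](-c2ccccc2F)[cH:7]1`

One class holds both reactions shown: taken from left to right as drawn, either one is a 1,3-dipolar cycloaddition of a nitrile sulfide to an alkyne.

The single change between the two structures is the group on C6: methylthio in the methylthio member, methoxymethyl in the methoxymethyl member. On the left-hand side of each reaction stand two molecules. One is the same in both members: a nitrile sulfide with a fluorophenyl ring on C2, a chain running from C2 through N8 to S4, a formal positive charge on N8 and a formal negative charge on S4. The other is an alkyne with the triple bond C7-C6, a hydrogen on C7 and the varied group on C6. On the right-hand side of each reaction stands one molecule with a five-membered ring. Its ring atoms are S4, N8, C2, C7 and C6. Two bonds form, and they are the same in both members: C2-C7 and S4-C6. The triple bonds C2-N8 and C7-C6 of the left-hand side are gone; on the right-hand side, each of these atom pairs is joined by a ring bond. The formal charges on N8 and S4 are gone as well. On both sides, the varied group sits directly on C6, an atom whose bonds change. On the right-hand side, C6 is a ring carbon bonded to S4 and C7. In the methylthio member, the group's sulfur atom is bonded to C6. In the methoxymethyl member, the group's methylene carbon is bonded to C6, and its oxygen stands on that methylene carbon.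

Lower means more negative or less positive, and a lower member is named only where the two differ by more than 1.0 kcal/mol; one definition serves both members: right-hand side less left-hand side, taken between the separate, relaxed molecules of the two sides; only the level changes; the reaction energies stay electronic and in the gas phase; the structures of reactants and products were optimised once, at B3LYP-D3(BJ)/def2-SVP, and both levels use them.

Taken at M06-2X/def2-TZVP, the reaction energy is -81.4 kcal/mol in the methylthio member's case and -82.3 kcal/mol in the methoxymethyl member's: a difference of 0.9 kcal/mol, too close to call.

The methylthio member has a reaction energy of -87.8 kcal/mol at ωB97M-V/def2-TZVP, the methoxymethyl member one of -88.9 kcal/mol, so that the methoxymethyl member lies 1.1 kcal/mol lower.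

The difference, the methoxymethyl member's reaction energy less the methylthio member's, is what a formal exchange would cost or give: the methoxymethyl member's reaction forwards together with the methylthio member's backwards.

Putting ωB97M-V/def2-TZVP in place of M06-2X/def2-TZVP shifts the methylthio member's reaction energy by -6.4 kcal/mol and the methoxymethyl member's by -6.6 kcal/mol; that takes the difference from -0.9 kcal/mol to -1.1 kcal/mol: a change of 0.2 kcal/mol.

From 281 reactions of this class 363 pairs were formed and counted: 0.2 kcal/mol is the median size of a difference's change, 7.0 kcal/mol that of a reaction energy's shift; in eight pairs out of ten the change is 0.6 kcal/mol or less; for the 195 pairs that can be ranked at M06-2X/def2-TZVP, the ranking at ωB97M-V/def2-TZVP is the same in 185, reversed in none and too close to call in 10; this pair was itself counted.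

If a further pair from the class is to be judged, carry the difference at M06-2X/def2-TZVP over unchanged; eight times out of ten the difference at ωB97M-V/def2-TZVP lies within 0.6 kcal/mol of that; the ranking is kept in 185 of 195 ranked pairs; the 0.2 kcal/mol of a difference compares with 7.0 kcal/mol for a reaction energy on its own: at least double; what is measured is the change of level, not the error of either level.

This pair's own difference changes by 0.2 kcal/mol between the two settings, within the rule's 0.6 kcal/mol; the call is too close at M06-2X/def2-TZVP; at ωB97M-V/def2-TZVP the lower reaction energy belongs to the methoxymethyl member.

How often such an estimate holds was counted on some computed cases of the class; for further cases it may hold less often.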